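`O=CC[N:9]([CH3:6])[CH3:3]`

Start with the bonds. C3-H3 breaks. C6-H6 breaks. H3-H6 forms. That is the whole list of bonds made and broken, and I hold on to it.

Now the structures. The reactant is `O=CC[N:9]([CH3:6])[CH3:3]`. N9 carries two methyl groups, C3 and C6, and a third arm that ends in the aldehyde group. Each methyl group gives up one hydrogen atom. H3 comes from C3, H6 from C6. The two hydrogen atoms leave as `[H][H]`. What stays is `O=CC[N+:9](=[CH2:6])[CH2-:3]`. As drawn, N9 has a positive formal charge, C6 is doubly bonded to N9, and C3 bears a negative formal charge. The aldehyde arm is drawn the same on both sides. I leave it alone.

Next, the shape of the saddle point. I count the reacting atoms: H6, C6, N9, C3, H3. At the transition state these atoms form a ring of five.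

Now I need energies, and a convention comes with them. For everything below, the level is B3LYP-D3(BJ)/def2-SVP in the gas phase and the energies are given in electronic energy, unless something else is named; a barrier is counted from the minimum at the reactant end of the path. The saddle point and the minima on both sides of it were optimised there. The other two levels are single points on those structures.

What is open? How high is the barrier to pulling two hydrogen atoms off two neighbouring methyl groups? And by how much does that number differ when another level evaluates the same structures?

I take the shifts, one level after another. For the one, going from B3LYP-D3(BJ)/def2-SVP to M06-2X/def2-TZVP//B3LYP-D3(BJ)/def2-SVP, in electronic energy in the gas phase, raises the barrier, counted from the minimum at the reactant end of the path, by 6.3 kcal/mol. For the other, going from B3LYP-D3(BJ)/def2-SVP to ωB97M-V/def2-TZVP//B3LYP-D3(BJ)/def2-SVP, in electronic energy in the gas phase, raises the barrier, counted from the minimum at the reactant end of the path, by 6.3 kcal/mol.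

Then the barriers themselves, in the same order of levels. In the calculation, the barrier in electronic energy above the minimum at the reactant end of the path in the gas phase, always with the saddle point and the minima on both sides as optimised at B3LYP-D3(BJ)/def2-SVP, comes to 69.3 kcal/mol at B3LYP-D3(BJ)/def2-SVP, 75.7 kcal/mol at M06-2X/def2-TZVP and 75.6 kcal/mol at ωB97M-V/def2-TZVP.

The products remain. How much energy separates the two ends of the path? I go through the levels once again. The geometry's own level yields a reaction energy in electronic energy between the minima at the two ends of the path at B3LYP-D3(BJ)/def2-SVP in the gas phase that comes to 59.7 kcal/mol. Next comes a reaction energy in electronic energy between the minima at the two ends of the path at M06-2X/def2-TZVP//B3LYP-D3(BJ)/def2-SVP in the gas phase that comes to 61.4 kcal/mol. The third single point leaves me with a reaction energy in electronic energy between the minima at the two ends of the path at ωB97M-V/def2-TZVP//B3LYP-D3(BJ)/def2-SVP in the gas phase that comes to 63.7 kcal/mol.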